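`N1(CCNCC1)c1ccc2[c:7]([NH:2][C:1]([CH2:6]Cc3c(cc(Cl)cc3)Cl)=[O:4])[c:5](Cl)ccc2n1`

The part that moves is the C1-N2 bond of this molecule: `N1(CCNCC1)c1ccc2[c:7]([NH:2][C:1]([CH2:6]Cc3c(cc(Cl)cc3)Cl)=[O:4])[c:5](Cl)ccc2n1`. Carbonyl carbon C1 carries O4 and the chain carbon C6, and N2 carries H2 and the ring carbon C7. The step is a rotation around the bond from carbon to nitrogen in an N-aryl amide. C7 sits in a fused pair of six-membered rings, with a chlorine on its neighbour C5. The far ring of that pair holds a ring nitrogen and bears a piperazine ring, and C6 leads through a further carbon to a dichlorophenyl ring. Behind both geometries and energies stands a neural network potential, OrbMol v2.

The forecaster was given the kind of step, the drawing and a short note on the start, and no number. It read the start as the less favoured cis-type amide, with H2 on the side of O4 and the aryl ring beside C6, and it took the motion to run downhill toward the usual trans-type form. It reasoned that the chlorine on C5 and the peri hydrogen of the fused ring held the ring nearly perpendicular to the amide plane in both minima, which left N2 behaving much like an alkyl-substituted amide nitrogen. It allowed that contact between the ring face and O4, and the chlorine near that oxygen, trimmed the preference a little. For the barrier it began from the cost of losing overlap between the nitrogen lone pair and the carbonyl in a secondary amide, then took some off for the raised starting minimum, the electron-poor ring and the release of strain. It pictured N2 pyramidalising at the transition state and C1-N2 stretching as its double-bond character went.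

What does the turn cost? Numbers mean gas-phase electronic energy, counted from the starting minimum, except where stated. The calculation returns a 19.7 kcal/mol barrier in electronic energy. A single initial conformer stands behind the barrier. Alongside it stands a free energy barrier of 18.7 kcal/mol at 298 K and one atmosphere (Grimme's treatment of low modes). The forecast of 15.0 kcal/mol for the barrier in electronic energy came out 4.7 kcal/mol too low. That same top costs 18.1 kcal/mol in electronic energy for the reverse step.

How do the two minima compare? The second minimum sits 1.6 kcal/mol above the first in electronic energy. In free energy at 298 K the end lies at 1.1 kcal/mol against the start. On the end minus the start in electronic energy the forecaster said -2.5 kcal/mol, which is 4.1 kcal/mol too low. OrbMol v2 stands in for ωB97M-V with def2-TZVPD.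

Which atoms change sides? H2 and C7 trade places: H2 is on the side of O4 at the outset, C7 at the finish. The dihedral angle O4-C1-N2-H2 runs from about 10° through 62° at the top to about 165°. At the top the torsion angle O4-C1-N2-C7 comes to -71°; it is about 165° at the outset and about 10° at the finish. At the top H2 and C7 straddle the carbonyl plane and lean toward O4.

How does the axis respond? C1-N2 goes from 1.38 Å at the outset to 1.44 Å at the top and to 1.38 Å at the finish. The guess of 1.43 Å for the axis at the saddle point proved 0.01 Å too short. The sum of the three bond angles at N2 is 355° at the outset, about 345° at the top and 354° at the finish. At the outset C1-O4 is 1.21 Å, at the top 1.20 Å, at the finish 1.21 Å. C1-C6 is 1.52 Å at the outset, 1.51 Å at the top and 1.52 Å at the finish.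

What happens to the ring on N2? A turn about N2-C7 comes with the motion. At the top the departure from flat about N2-C7 comes to about 25°; it is about 65° at the outset and about 60° at the finish. Only one of the two ways over the top was followed.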